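`C[n:5]1[n:9][c:2](-c2ccccc2F)[o:6][c:1]1=O`

The starting material is a five-membered ring. A methyl group sits on N5 and an ortho-fluorophenyl group sits on C2. C1 carries the carbonyl oxygen and stands between N5 and O6, while N9 stands between N5 and C2. The step as drawn is `C[n:5]1[n:9][c:2](-c2ccccc2F)[o:6][c:1]1=O>>C[N-:5][N+:9]#[C:2]c1ccccc1F.O=[C:1]=[O:6]`. As drawn, from left to right, this step is a loss of carbon dioxide from a 1,3,4-oxadiazol-2(3H)-one to a nitrile imine. Two ring bonds break, C2-O6 and N5-C1. C1 and O6 leave in carbon dioxide. The other fragment keeps the methyl group on N5, which carries the formal negative charge, and the aryl group on C2, with N9 triply bonded to C2 and carrying the formal positive charge.

The forecaster judged this ring opening to be costly because the delocalized ring would be given up and an electron-rich dipole would have to be assembled. The forecaster reasoned that the aryl group and the methyl group would help without changing that picture. Stretching C2-O6 should be the easier motion because O6 would become a carboxylate-type oxygen on C1 and share charge with the carbonyl oxygen. The forecaster argued that breaking N5-C1 first would leave a far worse charge separation. It expected C2-O6 to go well ahead of N5-C1, so that the path through the single transition state would run in two stages: the carbon-oxygen bond, then the nitrogen-carbon bond once carbon dioxide was nearly formed. The forecaster concluded that so much bond reorganization would come before the saddle point that the transition state would lie late and look like the separated fragments.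

For the path itself, energies are given in electronic energy at B3LYP-D3(BJ)/def2-SVP in the gas phase, unless something else is named, and a barrier is counted from the minimum at the reactant end of the path. By bond order is meant the Wiberg bond order in the IAO basis, by charge the IAO charge. The two bonds to watch are C2-O6 and N5-C1: 24% into the stretch of the path in which the bonds change, the electronic energy at B3LYP-D3(BJ)/def2-SVP in the gas phase stands at 41.8 kcal/mol above the minimum at the reactant end of the path; C2-O6 is 1.96 Å long (bond order 0.57), N5-C1 is 1.46 Å long (0.94).

Where does the transition state lie? The transition state lies at 53% of the stretch of the path in which the bonds change. The blind forecast that the transition state would be late holds: judged by how far the bond changes have come at the transition state, 68% on average (under 40% early, over 60% late), the transition state is late; the per cent of the stretch says where it lies on the way, which is another measure.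

Now the height of the saddle point. The calculation gives a barrier of 59.2 kcal/mol in electronic energy above the minimum at the reactant end of the path at ωB97M-V/def2-TZVP//B3LYP-D3(BJ)/def2-SVP in the gas phase. The path itself shows a barrier of 53.0 kcal/mol in electronic energy above the minimum at the reactant end of the path at B3LYP-D3(BJ)/def2-SVP in the gas phase. The blind forecast of 40.0 kcal/mol for the barrier in electronic energy above the minimum at the reactant end of the path at B3LYP-D3(BJ)/def2-SVP in the gas phase came out 13.0 kcal/mol too low.

Do C2-O6 and N5-C1 change together or one after the other? The blind forecast that C2-O6 would change before N5-C1 along the path holds: along the path N5-C1 lags behind C2-O6. C2-O6 is half changed at 27% of the stretch of the path in which the bonds change, and N5-C1 is half changed at 56% of that stretch. As for the shape of the path, the blind forecast that the path would run in two stages does not hold: along the path the bonds change in one stage.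

Back to C2-O6 and N5-C1 once more: 74% into the stretch of the path in which the bonds change, the electronic energy at B3LYP-D3(BJ)/def2-SVP in the gas phase stands at 51.1 kcal/mol above the minimum at the reactant end of the path; C2-O6 is 2.72 Å long (bond order 0.03), N5-C1 is 1.90 Å long (0.37). The point at 74% of that stretch is not the path's end: its energy stands 10.1 kcal/mol above the minimum at the product end of the path. The step comes with a 41.0 kcal/mol reaction energy in electronic energy between the minima at the two ends of the path at B3LYP-D3(BJ)/def2-SVP in the gas phase.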